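`O=[c:3]1[o:2][c:1](-c2cccc(-c3cccc(C(F)(F)F)c3)c2)[n:4][s:5]1`

On the reacting atoms of this drawing stand a carbonyl oxygen, on C3, and an aryl group, on C1: `O=[c:3]1[o:2][c:1](-c2cccc(-c3cccc(C(F)(F)F)c3)c2)[n:4][s:5]1>>O=[C:3]=[O:2].FC(F)(F)c1cccc(-c2cccc([C:1]#[N+:4][S-:5])c2)c1`. The step drawn here, read from left to right, is a loss of carbon dioxide from a 1,3,4-oxathiazol-2-one to a nitrile sulfide.

What is the molecule on the left? Written plainly it is `O=c1oc(-c2cccc(-c3cccc(C(F)(F)F)c3)c2)ns1`, a neutral heterocycle of five ring atoms: two carbons, one oxygen, one nitrogen and one sulfur. C3 is the carbonyl carbon, bonded inside the ring to O2 and to S5. C1 is bonded to O2 and to N4, and N4 is bonded to S5.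

What is the aryl group on C1? It is a phenyl ring. Meta to the carbon that joins it to C1 stands a second phenyl ring, and meta to the link on that second ring stands a trifluoromethyl group.

What stands on the right? Two separate molecules. One is carbon dioxide, `O=[C:3]=[O:2]`, built from C3, O2 and the former carbonyl oxygen. The other is the nitrile sulfide `FC(F)(F)c1cccc(-c2cccc([C:1]#[N+:4][S-:5])c2)c1`, whose chain runs from the aryl group through C1 and N4 to S5. S5, bonded to N4 alone, carries the formal negative charge, and N4 carries the formal positive charge.

Which bonds are gone? C1-O2 breaks, and S5-C3 breaks. Both belong to the ring.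

Which bonds are new? The product side holds no bond between atoms that stand apart in the reactant.

Which of the bonds between labelled atoms are drawn differently on the right? C3-O2 rises to a double bond. C1-N4 becomes the triple bond of the nitrile sulfide.

Each reaction energy is taken between the separate, relaxed molecules of the two sides; the comparison is of electronic energies in the gas phase; the geometries come from B3LYP-D3(BJ)/def2-SVP and stay the same at both levels. From B3LYP-D3(BJ)/def2-SVP to B3LYP-D3(BJ)/def2-TZVP this step's reaction energy goes from 14.9 kcal/mol to 11.8 kcal/mol; the shift is -3.1 kcal/mol. For this class (261 counted steps), the median shift is -2.9 kcal/mol and eight of ten fall between -3.2 kcal/mol and -2.2 kcal/mol; this step, one of those counted, lies inside that span. On a further step of the class, the reaction energy at B3LYP-D3(BJ)/def2-TZVP is estimated as the one at B3LYP-D3(BJ)/def2-SVP less 2.9 kcal/mol, usually to within 0.7 kcal/mol, that span's farthest reach from its median; that margin is on the change of level alone. For this step the rule yields 14.9 kcal/mol less 2.9 kcal/mol, that is 12.0 kcal/mol, against 11.8 kcal/mol at B3LYP-D3(BJ)/def2-TZVP, a gap of 0.2 kcal/mol, inside the margin.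

How often such an estimate holds was counted on some computed cases of the class; for further cases it may hold less often.

B3LYP-D3(BJ)/def2-TZVP puts this step's reaction energy too low: on the same geometries ωB97M-V/def2-TZVP gives +22.1 kcal/mol.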